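The alkene `CC(=O)N[C:3](C)=[CH2:5]` has two unlike ends. C3 bears a methyl group and the nitrogen of an acetamido group, whereas C5 is a bare methylene with no substituent. The other reactant, `[CH:7]#[N+:4][CH2-:6]`, is a chain of three atoms: C7 carries one hydrogen and a triple bond to N4, N4 has a formal positive charge, and the methylene end C6 has a formal negative charge. Each end of this chain can meet either end of the alkene, and the two orientations define the fork.

On path 2, `[CH:7]#[N+:4][CH2-:6].CC(=O)N[C:3](C)=[CH2:5]>>CC(=O)N[C@@:3]1(C)[CH:7]=[N:4][CH2:6][CH2:5]1`, the new bonds are C7-C3 and C6-C5. On path 1, `[CH:7]#[N+:4][CH2-:6].CC(=O)N[C:3](C)=[CH2:5]>>CC(=O)N[C@@:3]1(C)[CH2:6][N:4]=[CH:7][CH2:5]1`, they are C7-C5 and C6-C3. Two bonds form on each path, and C3-C5 drops to a single bond on both. Each product has a five-membered ring holding a carbon-nitrogen double bond. The two products differ in the position of that double bond relative to the carbon bearing the methyl and acetamido groups: `CC(=O)N[C@@]1(C)C=NCC1` against `CC(=O)N[C@]1(C)CC=NC1`.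

The forecaster expected that path 1 would have the lower barrier. It reasoned that the largest orbital coefficients would lie on C7 and C5 and that path 1 would pair them. It also reasoned that positive charge would develop at C3 and that the acetamido nitrogen could stabilise it. Path 2 was thought to pair mismatched ends and to lose that stabilisation.

Unless something else is named, an energy here is an electronic energy at ωB97M-V/def2-TZVP on geometries from B3LYP-D3(BJ)/def2-SVP in the gas phase, and a barrier is counted from the separated molecules. On the barriers, the blind forecast that path 1 would have the lower barrier does not hold: the barrier in electronic energy above the separated molecules at ωB97M-V/def2-TZVP//B3LYP-D3(BJ)/def2-SVP in the gas phase on path 2, 9.2 kcal/mol, and that on path 1, 9.5 kcal/mol, are about the same.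

The two saddle points deserve a closer look, beginning with path 2. In the optimised structure, C6-C5 at the transition state of path 2, 2.31 Å, is shorter than C7-C3, 2.48 Å. By bond order is meant the Wiberg bond order in the IAO basis, at B3LYP-D3(BJ)/def2-SVP. Measured that way, C7-C3 stands at 23% of its change in bond order at the transition state of path 2, and C6-C5 stands at 30% of its change in bond order.

Turning to path 1, where the pairing of the atoms is reversed, C6-C3 at the transition state of path 1, 2.50 Å, is longer than C7-C5, 2.34 Å. For the same structure, C7-C5 stands at 28% of its change in bond order at the transition state of path 1, and C6-C3 stands at 25% of its change in bond order. Read as a pair, at the transition state of path 1, C7-C5 and C6-C3 are about equally far along. Across the two orientations, the transition state is early in both paths.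

Set side by side, the barrier in electronic energy above the separated molecules at ωB97M-V/def2-TZVP//B3LYP-D3(BJ)/def2-SVP in the gas phase of path 1 and that of path 2 lie 0.3 kcal/mol apart, which counts as about the same. Path 2 and path 1 lie too close to name a winner.

A second pair of barriers belongs to the same two saddle points: the barrier in electronic energy above the separated molecules at B3LYP-D3(BJ)/def2-SVP in the gas phase on path 2, 6.9 kcal/mol, and that on path 1, 7.0 kcal/mol, are about the same.

Beyond the saddle points lie the two ring products, and for these the reaction energy in electronic energy between the separate, relaxed molecules of the two sides at ωB97M-V/def2-TZVP//B3LYP-D3(BJ)/def2-SVP in the gas phase on path 2, -73.5 kcal/mol, is higher than that on path 1, -75.0 kcal/mol.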